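`C/[N:6]=[CH:9]/[C:4](Cl)=[C:2](/C)[CH3:3]`

A methyl group on N6 and two methyl groups on C2, one of them C3 with H3 among its three hydrogens, mark the two ends of the reacting chain in `C/[N:6]=[CH:9]/[C:4](Cl)=[C:2](/C)[CH3:3]>>C[NH:6]/[CH:9]=[C:4](/Cl)[C:2](C)=[CH2:3]`. The step drawn here, read from left to right, is a [1,5] sigmatropic shift of hydrogen from a methyl group, cis to the imine carbon and facing the lone pair of nitrogen, to the nitrogen of a 1-azadiene, giving a dienamine. The left-hand molecule is a chlorinated azadiene: N6 is doubly bonded to C9, which carries a hydrogen atom, and C4, which carries the chlorine atom, is doubly bonded to C2. The right-hand molecule is a dienamine with a terminal methylene group at C3, and N6 in it bears H3 along with its methyl group. H3 passes from C3 to N6: H3-N6 is the new bond on the product side, and H3-C3 is gone. Along the chain, C3-C2 rises to a double bond and C4-C9 rises to a double bond; C2-C4 drops to a single bond and C9-N6 drops to a single bond.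

By reaction energy is meant the difference between the reactant and the product, each at its lowest located minimum; the comparison is of electronic energies in the gas phase; one set of geometries, optimised at B3LYP-D3(BJ)/def2-SVP, serves both levels. This step's reaction energy reads 3.3 kcal/mol at M06-2X/def2-TZVP and 4.3 kcal/mol at ωB97M-V/def2-TZVP; that is a shift of +1.0 kcal/mol. In this class, with 71 steps counted, the median shift is +1.1 kcal/mol and eight of ten fall between +0.7 kcal/mol and +1.4 kcal/mol; among those counted, this step lies inside that span. For a further step in this class, its reaction energy at M06-2X/def2-TZVP plus 1.1 kcal/mol stands for the one at ωB97M-V/def2-TZVP, give or take 0.4 kcal/mol (how far the span above reaches from its median); it is the shift's spread that the margin measures: how near either level comes to the true value is another matter. Applied to this step, the rule turns 3.3 kcal/mol into 4.4 kcal/mol (plus 1.1 kcal/mol); at ωB97M-V/def2-TZVP the calculation gives 4.3 kcal/mol; 0.1 kcal/mol apart, inside the margin.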